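I start with what is drawn. The nitrile oxide `CC[C:4]#[N+:1][O-:9]` carries an ethyl group on C4; N1 bears the positive formal charge and O9 the negative one. The partner is cyclopropene, `C1[CH:3]=[CH:2]1`, a ring of three carbons in which C3 and C2 each carry one hydrogen and share the one methylene carbon. C4-C3 forms and O9-C2 forms. That gives `CC[C:4]1=[N:1][O:9][C@H:2]2C[C@@H:3]12`, where a ring of five atoms is fused to the ring of three.

What would one expect from this alone? The forecaster reasoned that the ethyl group would neither help nor hinder C4. It thought the climb would come from bending the linear nitrile oxide and pyramidalising the alkene carbons. The forecaster argued that the small ring should already have paid part of that price in its ground state, so the climb was expected to be smaller than for a simple olefin. For the reaction energy, the forecaster reasoned that two new single bonds would be bought with two weaker bonding contributions. It expected the opening of the ring's double bond to release still more.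

Now I need an energy, and a convention comes before it: the level is ωB97M-V/def2-TZVP//B3LYP-D3(BJ)/def2-SVP in the gas phase and the energies are given in electronic energy, unless something else is named; a barrier is counted from the separated molecules. For this saddle point the calculation gives a 9.8 kcal/mol barrier in electronic energy above the separated molecules at ωB97M-V/def2-TZVP//B3LYP-D3(BJ)/def2-SVP in the gas phase. The blind forecast of 7.0 kcal/mol for the barrier in electronic energy above the separated molecules at ωB97M-V/def2-TZVP//B3LYP-D3(BJ)/def2-SVP in the gas phase came out 2.8 kcal/mol too low. On to the other side of the step, where I find a reaction energy in electronic energy between the separate, relaxed molecules of the two sides at ωB97M-V/def2-TZVP//B3LYP-D3(BJ)/def2-SVP in the gas phase that comes to -74.6 kcal/mol. As for that value, the blind forecast of -67.0 kcal/mol for the reaction energy in electronic energy between the separate, relaxed molecules of the two sides at ωB97M-V/def2-TZVP//B3LYP-D3(BJ)/def2-SVP in the gas phase came out 7.6 kcal/mol too high.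

The same saddle point has other numbers. I go through the kinds of energy in turn. Zero-point energy comes next: going from electronic energy to electronic energy with zero-point energy at B3LYP-D3(BJ)/def2-SVP in the gas phase moves the barrier, counted from the separated molecules, by 0.8 kcal/mol, which counts as about the same. Then enthalpy: going from electronic energy to enthalpy at B3LYP-D3(BJ)/def2-SVP in the gas phase moves the barrier, counted from the separated molecules, by 0.3 kcal/mol, which counts as about the same. Then free energy, and here I read a 21.8 kcal/mol barrier in free energy (harmonic, 1 atm) above the separated molecules at ωB97M-V/def2-TZVP//B3LYP-D3(BJ)/def2-SVP in the gas phase. With the low modes treated differently I get a 22.2 kcal/mol barrier in free energy (low modes after Grimme, 1 atm) above the separated molecules at ωB97M-V/def2-TZVP//B3LYP-D3(BJ)/def2-SVP in the gas phase. One more choice remains. The standard state of a free energy fixes the reference concentration or pressure at which every species is counted. Changing it, I arrive at a 19.9 kcal/mol barrier in free energy (harmonic, 1 M) above the separated molecules at ωB97M-V/def2-TZVP//B3LYP-D3(BJ)/def2-SVP in the gas phase.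

Last question: from where do I count? The two partners can form a complex on the way to the saddle point. Counting from there, the calculation finds a 13.3 kcal/mol barrier in electronic energy above the complex of the two partners at ωB97M-V/def2-TZVP//B3LYP-D3(BJ)/def2-SVP in the gas phase. In free energy that starting point yields a 16.2 kcal/mol barrier in free energy (harmonic, 1 atm) above the complex of the two partners at ωB97M-V/def2-TZVP//B3LYP-D3(BJ)/def2-SVP in the gas phase. How far apart do the two zeros lie at the level of the geometry? There, counted from the complex of the two partners the barrier in electronic energy at B3LYP-D3(BJ)/def2-SVP in the gas phase is 4.9 kcal/mol higher than counted from the separated molecules. The depth of the complex is no sharp number here: in a double-zeta basis close partners borrow each other's basis functions, and that lowers both the complex and the transition state by a few kcal/mol against the separated molecules.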